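Question: which bonds change in `C=[C:3]([N:5]=[C:4]=O)[C:9](=O)[OH:7]>>O=[C:9]=[O:7].C=[C:3]1[C:4](=O)[NH:5]1`, and what barrier does this step have?

The ring of reacting atoms at the saddle point has six atoms: C3, C9, O7, H7, N5 and C4, in that order. The class of this step gathers steps that start from one molecule, drawn from a public data set and recomputed at one level, in each of which, as here, a carbon-carbon bond forms, a hydrogen-nitrogen bond forms, a carbon-carbon bond breaks, a hydrogen-oxygen bond breaks, a carbon-oxygen single bond becomes a double bond and a carbon-nitrogen double bond becomes a single bond. Membership goes by the changing bonds and by which of them share an atom, not by what else the molecule bears; the largest member has 10 non-hydrogen atoms.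

The reactant is a single molecule, an acrylic acid with an isocyanate group on its alpha carbon, C3. Besides N5 of that group, C3 bears the methylene end through a carbon-carbon double bond, and it bears the carboxyl carbon C9. N5 is double-bonded to C4, and C4 carries the terminal oxygen of the isocyanate group. C9 carries a carbonyl oxygen and the hydroxyl oxygen O7, and O7 carries H7, the acid hydrogen. On the acid side, C9-C3 breaks, O7-H7 breaks, and C9-O7 rises to a double bond; C9 and its two oxygens leave as carbon dioxide, which is one product. On the other side, N5-H7 forms, C3-C4 forms, and N5-C4 drops to a single bond. The other product holds a new three-membered ring of C3, C4 and N5, in which C3 bears the exocyclic methylene, C4 its carbonyl oxygen and N5 the hydrogen H7.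

Both barriers count from the minimum at the reactant end of the path, at B3LYP-D3(BJ)/def2-SVP in the gas phase, with geometries and harmonic frequencies of that level; in this class one molecule passes through the saddle point. The zero-point energy is the vibrational energy left at absolute zero; the saddle point's share less the starting point's is added to the electronic barrier. This step's barrier goes from 83.3 kcal/mol in electronic energy to 79.7 kcal/mol with zero-point energy: by -3.6 kcal/mol. -3.0 kcal/mol is the median correction over 30 of the class's steps, and -4.1 kcal/mol to -2.1 kcal/mol holds four in five of them; the step told here lies inside that range. With 3.0 kcal/mol taken off, the electronic barrier met the barrier with zero-point energy within 1.1 kcal/mol in at least four of five counted steps; the same serves for a further step of the class. Checked on this step itself: 80.3 kcal/mol from the rule, 79.7 kcal/mol from the calculation, a distance of 0.6 kcal/mol, inside the margin.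

How often such an estimate holds was counted on some computed cases of the class; for further cases it may hold less often.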